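`COC(OC)[C:9](=[C:1]=[O:5])[C:10](C)=[O:4].C[C:8]#[CH:7]>>COC(OC)[c:9]1[c:1](=[O:5])[c:8](C)[cH:7][o:4][c:10]1C`

`C[C:10](=[O:4])[C:9](c1ccccn1)=[C:1]=[O:5].C[C:8]#[CH:7]>>C[c:10]1[o:4][cH:7][c:8](C)[c:1](=[O:5])[c:9]1-c1ccccn1`

The pair shown is made of two reactions of a single class: each time, from left to right as drawn, a [4+2] cycloaddition of an alpha-oxoketene with an alkyne to a 4H-pyran-4-one.

The same alkyne stands on the left-hand side of both reactions, with a methyl group on C8 and a hydrogen on C7. Its partner has a shared core in each reaction: C9 is double-bonded to C1, C1 is double-bonded to O5, and C9 also bears C10, a carbonyl carbon with O4 and a methyl group. The left-hand side holds two separate molecules. The right-hand side holds one, a six-membered ring running C9, C1, C8, C7, O4, C10, with O5 as the carbonyl oxygen on C1.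

Two bonds form in both reactions: O4-C7 and C1-C8. No link between two atoms is gone outright; the changes among the existing bonds are ones of bond multiplicity. C9-C1 drops to a single bond, and so does O4-C10. C10-C9 rises to a double bond. C7-C8 goes from a triple to a double bond.

The one group that changes is the substituent on C9. In the dimethoxymethyl member it is a carbon bearing two methoxy groups and a hydrogen. In the 2-pyridyl member it is a pyridine ring, joined through the ring carbon next to its nitrogen. On the left-hand side the group stands on C9, beside C1 and C10. On the right-hand side it stands on that atom again, now a ring atom between C1 and C10. The group therefore sits directly on an atom whose bonds change, and next to C1, one end of the new C1-C8 bond. C10 lies between C9 and O4.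

Either member's reaction energy is a difference between the separate, relaxed molecules of the two sides: right-hand side less left-hand side; what is compared throughout is the electronic reaction energy at B3LYP-D3(BJ)/def2-SVP; which member has the lower, that is the more negative, reaction energy is said only for differences above 1.0 kcal/mol; in the solvent model no structure is relaxed again: reactants and products stand as optimised in the gas phase.

For the reaction energy in the gas phase the calculation returns -64.0 kcal/mol for the dimethoxymethyl member and -60.9 kcal/mol for the 2-pyridyl member; the difference comes to 3.1 kcal/mol, and the lower value belongs to the dimethoxymethyl member.

In a conductor-like polarizable continuum model of acetonitrile, -62.2 kcal/mol is computed as the reaction energy of the dimethoxymethyl member, -59.3 kcal/mol as that of the 2-pyridyl member, so that the dimethoxymethyl member lies 2.9 kcal/mol lower.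

The difference, the 2-pyridyl member's reaction energy less the dimethoxymethyl member's, is what a formal exchange would cost or give: the 2-pyridyl member's reaction forwards together with the dimethoxymethyl member's backwards.

The shifts from the gas phase to the conductor-like model of acetonitrile are +1.8 kcal/mol (the dimethoxymethyl member) and +1.6 kcal/mol (the 2-pyridyl member); with its sign, the difference is +3.1 kcal/mol before and +2.9 kcal/mol after the change, 0.2 kcal/mol apart.

In this class, where 335 pairs of 231 reactions are counted, a pair's difference changes by a median of 0.4 kcal/mol, against 0.9 kcal/mol for a reaction energy alone, both as sizes; in eight pairs out of ten the change is 1.1 kcal/mol or less; a lower member can be named in the gas phase in 218 pairs: in the conductor-like model of acetonitrile the same member is lower in 197, the other in 1, and the call is too close in 20; this pair is one of the pairs counted for the class.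

For a pair of the class that was not counted, carry the difference in the gas phase over unchanged; eight times out of ten the difference in the conductor-like model of acetonitrile lies within 1.1 kcal/mol of that; of the 218 ranked pairs the ranking survives in 197; a difference changes by 0.4 kcal/mol in the median, a reaction energy on its own shifts by 0.9 kcal/mol: at least twice as much; the accuracy of the continuum model is not what these counts test.

The rule, applied to this pair, misses by 0.2 kcal/mol, within the 1.1 kcal/mol allowed; in the gas phase as in the conductor-like model of acetonitrile, the lower reaction energy belongs to the dimethoxymethyl member.

How often such an estimate holds was counted on some computed cases of the class; for further cases it may hold less often.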